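`CO[B:6](OC)[CH2:4]/[CH:1]=[CH:2]/C.[CH2:3]=[O:5]`

Two bonds have to be made and one broken. C2-C3 forms between the crotyl carbon and the aldehyde carbon, B6-O5 forms between boron and the carbonyl oxygen, and C4-B6 breaks. The drawn structures show the rest of the bookkeeping: C1-C4 rises to a double bond, C2-C1 drops to a single bond, and O5-C3 drops to a single bond. The starting materials are the crotyl boronate `CO[B:6](OC)[CH2:4]/[CH:1]=[CH:2]/C` and formaldehyde `[CH2:3]=[O:5]`, and the product is the borate ester `CO[B:6](OC)[O:5][CH2:3][C@H:2](C)[CH:1]=[CH2:4]`, with the methyl group now on a new stereocentre at C2.

Count the atoms involved, C1, C2, C3, O5, B6 and C4, and they close a ring of six. The calculation locates the transition state as exactly that ring, in a chair shape.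

How high does this saddle point stand? And does one number answer that, or does the answer depend on how the energy is evaluated? A convention is needed before any figure means something: unless something else is named, an energy here is an electronic energy at ωB97M-V/def2-TZVP on geometries from B3LYP-D3(BJ)/def2-SVP in the gas phase, and a barrier is counted from the separated molecules.

On that footing the calculation gives a barrier of 1.9 kcal/mol in electronic energy above the separated molecules at ωB97M-V/def2-TZVP//B3LYP-D3(BJ)/def2-SVP in the gas phase.

What do other methods make of the same frozen geometry? The calculation finds that on this one geometry the barrier in electronic energy above the separated molecules in the gas phase comes to -2.7 kcal/mol at B3LYP-D3(BJ)/def2-SVP, 2.6 kcal/mol at B3LYP-D3(BJ)/def2-TZVP, -5.2 kcal/mol at PBE0-D3(BJ)/def2-SVP, -2.9 kcal/mol at ωB97M-V/def2-SVP and 1.9 kcal/mol at ωB97M-V/def2-TZVP. Some of these entries carry a minus sign, which says that the saddle point then lies beneath the two molecules held apart.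

Each method can also be set against the one that produced the geometry. With the functional kept and the basis set changed, going from B3LYP-D3(BJ)/def2-SVP to B3LYP-D3(BJ)/def2-TZVP//B3LYP-D3(BJ)/def2-SVP, in electronic energy in the gas phase, raises the barrier by 5.3 kcal/mol. With the other hybrid functional, going from B3LYP-D3(BJ)/def2-SVP to PBE0-D3(BJ)/def2-SVP//B3LYP-D3(BJ)/def2-SVP, in electronic energy in the gas phase, lowers the barrier by 2.5 kcal/mol. For the third functional, going from B3LYP-D3(BJ)/def2-SVP to ωB97M-V/def2-SVP//B3LYP-D3(BJ)/def2-SVP, in electronic energy in the gas phase, moves the barrier by 0.2 kcal/mol, which counts as about the same.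

What does a surrounding medium do to the number? For the polar continuum, the calculation finds that going from the gas phase to a conductor-like polarizable continuum model of acetonitrile at B3LYP-D3(BJ)/def2-SVP, in electronic energy, moves the barrier by 0.2 kcal/mol, which counts as about the same. For the other one, going from the gas phase to a conductor-like polarizable continuum model of toluene at B3LYP-D3(BJ)/def2-SVP, in electronic energy, moves the barrier by 0.2 kcal/mol, which counts as about the same.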